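`Cl/[CH:5]=[CH:2]\[CH:9]=[CH2:1].COC(=O)[C:8](Cl)=[CH2:6]`

Six atoms form the ring in which the bonds change at the saddle point: C1, C9, C2 and C5 of the diene `C=C/C=C\Cl`, and C8 and C6 of the alkene `C=C(Cl)C(=O)OC`. In the labelled reaction `Cl/[CH:5]=[CH:2]\[CH:9]=[CH2:1].COC(=O)[C:8](Cl)=[CH2:6]>>COC(=O)[C@:8]1(Cl)[C@H:5](Cl)[CH:2]=[CH:9][CH2:1][CH2:6]1`, C1-C6 forms and C5-C8 forms. C1-C9, C2-C5 and C6-C8 each drop to a single bond, and C9-C2 rises to a double bond. C5 bears a chlorine; C8 bears a chlorine and the ester group; C1 and C6 are methylene ends. The diene is s-cis and the approach is exo. The product `COC(=O)[C@@]1(Cl)CCC=C[C@H]1Cl` is a cyclohexene with both chlorine-bearing carbons next to each other.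

How high is the saddle point above the two molecules, and how does that number depend on the kind of energy quoted and on the level used? The convention comes before any value: what follows is electronic energy at ωB97M-V/def2-TZVP on geometries from B3LYP-D3(BJ)/def2-SVP in the gas phase wherever nothing else is named, with each barrier counted from the separated molecules. For this step the calculation gives a barrier in electronic energy above the separated molecules at ωB97M-V/def2-TZVP//B3LYP-D3(BJ)/def2-SVP in the gas phase that comes to 24.7 kcal/mol.

The kind of energy is varied from there. With the vibrational ground state included, going from electronic energy to electronic energy with zero-point energy at B3LYP-D3(BJ)/def2-SVP in the gas phase raises the barrier, counted from the separated molecules, by 1.4 kcal/mol. For the thermal correction, going from electronic energy to enthalpy at B3LYP-D3(BJ)/def2-SVP in the gas phase moves the barrier, counted from the separated molecules, by 0.8 kcal/mol, which counts as about the same. The next kind yields a barrier in free energy (harmonic, 1 atm) above the separated molecules at ωB97M-V/def2-TZVP//B3LYP-D3(BJ)/def2-SVP in the gas phase that comes to 39.7 kcal/mol. A different handling of the soft vibrations leads to a barrier in free energy (low modes after Grimme, 1 atm) above the separated molecules at ωB97M-V/def2-TZVP//B3LYP-D3(BJ)/def2-SVP in the gas phase that comes to 40.3 kcal/mol. The standard state of a free energy for dissolved species is a fixed reference concentration of one mole per litre, in place of the fixed reference pressure used for a gas. With that reference, the harmonic treatment has a barrier in free energy (harmonic, 1 M) above the separated molecules at ωB97M-V/def2-TZVP//B3LYP-D3(BJ)/def2-SVP in the gas phase that comes to 37.8 kcal/mol, and the other treatment has a barrier in free energy (low modes after Grimme, 1 M) above the separated molecules at ωB97M-V/def2-TZVP//B3LYP-D3(BJ)/def2-SVP in the gas phase that comes to 38.4 kcal/mol.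

What do other levels make of the same structures? Side by side, on the geometries optimised at B3LYP-D3(BJ)/def2-SVP, the saddle point's and those of the minima on both sides, the barrier in electronic energy above the separated molecules in the gas phase comes to 15.9 kcal/mol at B3LYP-D3(BJ)/def2-SVP, 17.1 kcal/mol at B3LYP-D3(BJ)/6-31G(d), 21.0 kcal/mol at M06-2X/6-311+G(d,p), 21.8 kcal/mol at ωB97X-D/def2-SVP and 24.7 kcal/mol at ωB97M-V/def2-TZVP. Each can also be set against the level of the geometry. With the other basis set, in electronic energy in the gas phase, the change from B3LYP-D3(BJ)/def2-SVP to B3LYP-D3(BJ)/6-31G(d)//B3LYP-D3(BJ)/def2-SVP raises the barrier, counted from the separated molecules, by 1.1 kcal/mol. For the second functional, in electronic energy in the gas phase, the change from B3LYP-D3(BJ)/def2-SVP to M06-2X/6-311+G(d,p)//B3LYP-D3(BJ)/def2-SVP raises the barrier, counted from the separated molecules, by 5.0 kcal/mol. For the third, in electronic energy in the gas phase, the change from B3LYP-D3(BJ)/def2-SVP to ωB97X-D/def2-SVP//B3LYP-D3(BJ)/def2-SVP raises the barrier, counted from the separated molecules, by 5.9 kcal/mol.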